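How do I work through this step of a diazo compound with acetylene, and how firmly can I state its barrier?

Look at what sits on the reacting atoms in the reaction as drawn, `C[C:2](c1ccccc1)=[N+:6]=[N-:4].[CH:5]#[CH:9]>>C[C@:2]1(c2ccccc2)[N:6]=[N:4][CH:9]=[CH:5]1`. On the left stands the diazo compound `C[C:2](c1ccccc1)=[N+:6]=[N-:4]`. Its carbon C2 bears a methyl group and a phenyl group, and a double bond joins it to N6. N6 carries a formal positive charge, and N4, at the end of the chain, carries a formal negative charge. The partner `[CH:5]#[CH:9]` is acetylene: C5 and C9 are joined by a triple bond, and each bears one hydrogen and no other group.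

As drawn, from left to right, this step is a 1,3-dipolar cycloaddition of a diazo compound to an alkyne.

Now take the atoms in turn. The chain C2, N6, N4 has C2 and N4 as its ends, and the alkyne offers C5 and C9. C2 meets C5, and the C2-C5 bond forms. N4 meets C9, and the N4-C9 bond forms. These are the two bonds that form, and no bond breaks. C2-N6 drops to a single bond, and C5-C9 drops to a double bond. The link between N6 and N4 is drawn double on both sides of the arrow.

What is new in the product `C[C@@:2]1(c2ccccc2)[CH:5]=[CH:9][N:4]=[N:6]1` is a five-membered ring of C2, N6, N4, C9 and C5, drawn with no formal charges. C2 now bears four different groups, the methyl group, the phenyl group, N6 and C5, and is drawn as a stereocentre. C5 and C9 each still bear their hydrogen.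

Gas phase, electronic energies, barriers from the separated molecules; the geometries come from B3LYP-D3(BJ)/def2-SVP. At B3LYP-D3(BJ)/def2-SVP this step's barrier is 11.6 kcal/mol, at B3LYP-D3(BJ)/def2-TZVP 13.7 kcal/mol: a move by +2.1 kcal/mol. In its class, 226 steps computed alike, the same change comes to +2.8 kcal/mol in the median and to between +1.8 kcal/mol and +4.6 kcal/mol in eight of ten: this step lies inside that span. In eight of ten or more of these steps the class's median, added to the barrier at B3LYP-D3(BJ)/def2-SVP, gave the barrier at B3LYP-D3(BJ)/def2-TZVP to within 1.8 kcal/mol: on a next step of the class computed alike allow for that much. On this step itself 11.6 kcal/mol with the median added gives 14.4 kcal/mol, 0.7 kcal/mol from the 13.7 kcal/mol at B3LYP-D3(BJ)/def2-TZVP: within that allowance.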